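`C[Si:1](C)(C)[N:2]1CC[C@H](CC#N)[C:4]1=[O:8]`

Start with what hangs on the reacting atoms. The ring is a five-membered lactam. Its nitrogen, N2, carries a trimethylsilyl group, so silicon, Si1, is bonded to that nitrogen and to three methyl groups. Next to N2 in the ring sits the carbonyl carbon C4, and C4 holds the oxygen O8 by a double bond. On the other side of C4 stands the ring stereocentre, with a side chain that ends in a cyano group. On the other side of N2 come two methylene groups in a row. So N2, C4 and O8 make a short chain, with silicon on the nitrogen end and nothing on the oxygen end.

Here is the step as drawn: `C[Si:1](C)(C)[N:2]1CC[C@H](CC#N)[C:4]1=[O:8]>>C[Si:1](C)(C)[O:8][C:4]1=[N:2]CC[C@@H]1CC#N`.

The step drawn here, read from left to right, is a 1,3-shift of a silyl group from nitrogen to oxygen.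

Set the two sides against each other and the changes can be read off. Si1-O8 forms and Si1-N2 breaks. N2-C4 rises to a double bond and C4-O8 drops to a single bond. The ring atoms and the side chain are the same on both sides of the arrow.

A chemist looking at this drawing with no numbers would ask how silicon gets from one end of that chain to the other. From the structures one would expect it to travel through a four-membered arrangement of silicon, nitrogen, carbon and oxygen. The forecaster reasoned that silicon could accept a fifth ligand and would be bonded to both heteroatoms at once. It expected the ring to hold nitrogen and oxygen in a fixed geometry about the carbonyl carbon, and it thought that oxygen would already lie in the general direction of silicon. Such a shift should then run in one stage through a single transition state. The forecaster argued that the amide oxygen would be nucleophilic, and it concluded that the bond from silicon to oxygen should lead the way, with the bond to nitrogen breaking after it. The forecaster judged that the transition state would sit near the middle of the path. It reasoned that the four-membered arrangement would cost energy because silicon would have to bend out of the nitrogen plane, and it guessed a figure for the barrier on those grounds.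

Now to the calculation, and to the path from the reactant end onward. Two conventions apply from here on. Unless something else is named, an energy here is an electronic energy at B3LYP-D3(BJ)/def2-SVP in the gas phase, and a barrier is counted from the minimum at the reactant end of the path. Charges are IAO charges and bond orders are Wiberg bond orders in the IAO basis.

The first thing I want from any path is the position of its top. Where does the transition state lie? The transition state comes at 47% of the stretch of the path in which the bonds change. The blind forecast that the transition state would be central holds: judged by how far the bond changes have come, the transition state is central.

And how high is that top? The calculation finds a barrier in electronic energy above the minimum at the reactant end of the path at B3LYP-D3(BJ)/def2-SVP in the gas phase that comes to 28.9 kcal/mol. The same saddle point also carries a barrier in electronic energy above the minimum at the reactant end of the path at ωB97M-V/def2-TZVP//B3LYP-D3(BJ)/def2-SVP in the gas phase that comes to 25.4 kcal/mol. For the height, the blind forecast of 30.0 kcal/mol for the barrier in electronic energy above the minimum at the reactant end of the path at B3LYP-D3(BJ)/def2-SVP in the gas phase lies 1.1 kcal/mol over the calculated value and counts as a hit.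

The two bonds on silicon are the thing to watch, and at 50% of the stretch of the path in which the bonds change the electronic energy at B3LYP-D3(BJ)/def2-SVP in the gas phase is 28.8 kcal/mol above the minimum at the reactant end of the path, with Si1-O8 at 2.00 Å (bond order 0.42), Si1-N2 at 2.15 Å (0.38).

Do those two bonds change in one go or in turn? Si1-O8 is half changed at 43% of the stretch of the path in which the bonds change, and Si1-N2 is half changed at 50% of that stretch. Concerning their sequence, the blind forecast that Si1-O8 would change before Si1-N2 along the path has the numbers leaning in its favour: they put Si1-O8 ahead, though not by enough on every measure for a firm call. The forecast that the path would run in one stage holds: along the path the bonds change in one stage.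

What is left of the link to nitrogen further along, and what has become of the link to oxygen? At 99% of the stretch of the path in which the bonds change the electronic energy at B3LYP-D3(BJ)/def2-SVP in the gas phase is 14.4 kcal/mol above the minimum at the reactant end of the path, with Si1-O8 at 1.77 Å (bond order 0.65), Si1-N2 at 2.69 Å (0.06). At 99% of that stretch the path is not yet at its end: the energy there lies 6.4 kcal/mol above the minimum at the product end of the path. The calculation gives a reaction energy of 8.0 kcal/mol in electronic energy between the minima at the two ends of the path at B3LYP-D3(BJ)/def2-SVP in the gas phase.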